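The question is what happens in the step `CC(C)/[CH:7]=[S+:3]/[O-:8].COCC[C:6]#[CH:1]>>COCC[C:6]1=[CH:1][C@@H:7](C(C)C)[S:3][O:8]1`, and how high its barrier is.

C7-C1 and O8-C6 are the two bonds that have to form, and the drawing marks none for breaking. C7 carries the isopropyl group and one hydrogen, C6 carries the methoxyethyl chain, and C1 carries one hydrogen. C7 is joined to C1 and O8 to C6, so a ring closes, and the ring also holds S3. The product is a five-membered ring. The step drawn here, read from left to right, is a 1,3-dipolar cycloaddition of a sulfine (a thiocarbonyl oxide) to an alkyne. This sulfine has two forms, and this step starts from the one with the larger group on carbon across from the oxygen; its barrier and reaction energy count from that form alone. Partner A is `CC(C)/[CH:7]=[S+:3]/[O-:8]`, which bears S3, C7 and O8, and partner B is `[CH:1]#[C:6]CCOC`, which bears C1 and C6. C7-S3 drops to a single bond, and C1-C6, a triple bond in partner B, is a double bond in the product.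

The open questions are these: do the two new bonds form in a single passage, how far has each come at the saddle point, and what becomes of the bonds that the partners bring along?

The calculation finds that the path runs in one stage. The saddle point is a ring of five reacting atoms with lengths of 2.13 Å for C7-C1 and 2.31 Å for O8-C6 at the transition state. The finished bonds have a C7-C1 distance of 1.51 Å at the product end of the path and an O8-C6 distance of 1.36 Å. How far has each bond travelled at that point? The bond orders are of Wiberg's kind, in the IAO basis, at B3LYP-D3(BJ)/def2-SVP. The two new contacts stand at C7-C1 with a bond order of 0.38 at the transition state and O8-C6 with a bond order of 0.24. The bonds the partners bring along stand at C7-S3 with a bond order of 1.32, C1-C6 with a bond order of 2.48 and S3-O8 with a bond order of 1.16. In terms of progress, C7-C1 has covered 37% of the way to its product bond order, and O8-C6 has covered 22% of the way to its product bond order. For the pair, the two forming bonds have made 30% of their change in bond order on average, and this is an early transition state. As for the sequence, along the path O8-C6 lags behind C7-C1.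

Unless something else is named, an energy here is a free energy (low modes after Grimme, 1 atm) at ωB97M-V/def2-TZVP on geometries from B3LYP-D3(BJ)/def2-SVP in the gas phase and a barrier is counted from the complex of the two partners. Which pairing of frontier orbitals lies closer in energy? Here, the gap from the HOMO of partner A to the LUMO of partner B at B3LYP-D3(BJ)/def2-SVP, 7.5 eV, is larger than the gap from the HOMO of partner B to the LUMO of partner A at B3LYP-D3(BJ)/def2-SVP, 4.9 eV. The orbitals in question are the HOMO of partner B at -6.8 eV at B3LYP-D3(BJ)/def2-SVP and the LUMO of partner A at -1.9 eV at B3LYP-D3(BJ)/def2-SVP.

What does it cost, in electronic energy, to bend each partner into shape, and what do the distorted partners win back? The 12.9 kcal/mol of electronic energy to distort partner A, the 10.0 kcal/mol of electronic energy to distort partner B and the electronic interaction energy of -11.5 kcal/mol between them add up to the barrier of 11.4 kcal/mol in electronic energy above the separated molecules at B3LYP-D3(BJ)/def2-SVP in the gas phase.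

How high is the climb from the complex of the two partners? The step carries a 25.4 kcal/mol barrier in free energy (low modes after Grimme, 1 atm) above the complex of the two partners at ωB97M-V/def2-TZVP//B3LYP-D3(BJ)/def2-SVP in the gas phase. And where does the step end? It closes with a -44.5 kcal/mol reaction energy in free energy (low modes after Grimme, 1 atm) between the minima at the two ends of the path at ωB97M-V/def2-TZVP//B3LYP-D3(BJ)/def2-SVP in the gas phase.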